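`CS/[CH:6]=[CH:9]/[CH:4]=[CH2:2].O=C1OC(=O)[CH:1]=[CH:5]1`

Six carbon atoms make up the ring in which the bonds change at the saddle point: C2, C4, C9 and C6 of the diene `C=C/C=C/SC`, and C1 and C5 of its partner `O=C1C=CC(=O)O1`. With labels the whole step is `CS/[CH:6]=[CH:9]/[CH:4]=[CH2:2].O=C1OC(=O)[CH:1]=[CH:5]1>>CS[C@H:6]1[CH:9]=[CH:4][CH2:2][C@H:5]2C(=O)OC(=O)[C@@H:1]12`.

What do the drawn structures demand? C2-C5 forms and C6-C1 forms. C2-C4 drops to a single bond, C9-C6 drops to a single bond, and C5-C1 drops to a single bond. C4-C9 rises to a double bond. C6 carries the methylthio group. C1 and C5 each sit next to a carbonyl carbon of the anhydride ring, which has five members as drawn. The product is `CS[C@H]1C=CC[C@H]2C(=O)OC(=O)[C@@H]12`, and the transition state that leads to it is endo.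

How is the energy counted? The saddle point and the minima on both sides were optimised at B3LYP-D3(BJ)/def2-SVP, and the other levels are single points on those structures. For what comes next, barriers are counted from the separated molecules; unless something else is named they are given in electronic energy, in the gas phase, at B3LYP-D3(BJ)/def2-SVP.

How high is the barrier at the geometry's own level? The optimised structures yield a 0.9 kcal/mol barrier in electronic energy above the separated molecules at B3LYP-D3(BJ)/def2-SVP in the gas phase.

What does each of the other levels give for the same step? With the second basis set the calculation finds a 1.2 kcal/mol barrier in electronic energy above the separated molecules at B3LYP-D3(BJ)/6-31G(d)//B3LYP-D3(BJ)/def2-SVP in the gas phase. Next in the list stands a 4.4 kcal/mol barrier in electronic energy above the separated molecules at M06-2X/6-31G(d)//B3LYP-D3(BJ)/def2-SVP in the gas phase. Then comes a 3.0 kcal/mol barrier in electronic energy above the separated molecules at PBE0-D3(BJ)/def2-TZVP//B3LYP-D3(BJ)/def2-SVP in the gas phase. The two remaining levels give a 9.2 kcal/mol barrier in electronic energy above the separated molecules at ωB97M-V/def2-TZVP//B3LYP-D3(BJ)/def2-SVP in the gas phase and a 7.8 kcal/mol barrier in electronic energy above the separated molecules at ωB97X-D/6-311+G(d,p)//B3LYP-D3(BJ)/def2-SVP in the gas phase.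

What about the energy of the whole step? At the geometry's own level the result is a -42.2 kcal/mol reaction energy in electronic energy between the separate, relaxed molecules of the two sides at B3LYP-D3(BJ)/def2-SVP in the gas phase. The single points give a -41.0 kcal/mol reaction energy in electronic energy between the separate, relaxed molecules of the two sides at B3LYP-D3(BJ)/6-31G(d)//B3LYP-D3(BJ)/def2-SVP in the gas phase, then a -46.9 kcal/mol reaction energy in electronic energy between the separate, relaxed molecules of the two sides at M06-2X/6-31G(d)//B3LYP-D3(BJ)/def2-SVP in the gas phase. After these stands a -43.6 kcal/mol reaction energy in electronic energy between the separate, relaxed molecules of the two sides at PBE0-D3(BJ)/def2-TZVP//B3LYP-D3(BJ)/def2-SVP in the gas phase. The list closes with a -42.9 kcal/mol reaction energy in electronic energy between the separate, relaxed molecules of the two sides at ωB97M-V/def2-TZVP//B3LYP-D3(BJ)/def2-SVP in the gas phase and a -43.7 kcal/mol reaction energy in electronic energy between the separate, relaxed molecules of the two sides at ωB97X-D/6-311+G(d,p)//B3LYP-D3(BJ)/def2-SVP in the gas phase.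

By how much does each barrier differ from the one at the geometry's own level? Going from B3LYP-D3(BJ)/def2-SVP to B3LYP-D3(BJ)/6-31G(d)//B3LYP-D3(BJ)/def2-SVP, in electronic energy in the gas phase, moves the barrier, counted from the separated molecules, by 0.3 kcal/mol, which counts as about the same. Going from B3LYP-D3(BJ)/def2-SVP to M06-2X/6-31G(d)//B3LYP-D3(BJ)/def2-SVP, in electronic energy in the gas phase, raises the barrier, counted from the separated molecules, by 3.5 kcal/mol. Going from B3LYP-D3(BJ)/def2-SVP to PBE0-D3(BJ)/def2-TZVP//B3LYP-D3(BJ)/def2-SVP, in electronic energy in the gas phase, raises the barrier, counted from the separated molecules, by 2.1 kcal/mol. Going from B3LYP-D3(BJ)/def2-SVP to ωB97M-V/def2-TZVP//B3LYP-D3(BJ)/def2-SVP, in electronic energy in the gas phase, raises the barrier, counted from the separated molecules, by 8.2 kcal/mol. Going from B3LYP-D3(BJ)/def2-SVP to ωB97X-D/6-311+G(d,p)//B3LYP-D3(BJ)/def2-SVP, in electronic energy in the gas phase, raises the barrier, counted from the separated molecules, by 6.9 kcal/mol.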